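`Nc1[nH][c:4](=O)[nH:7][cH:5]1`

Let us put the bonds on the board. Two of them are redrawn: C5-H5 breaks, and N7-H5 forms. That is the whole list as drawn, a hydrogen passing from a ring carbon to the ring nitrogen next to it.

The starting ring is `Nc1[nH][c:4](=O)[nH:7][cH:5]1`. It has five members. C5 carries H5 and is bonded to N7; N7 carries a hydrogen of its own and is bonded on its other side to the carbonyl carbon C4. The amino group sits on the ring carbon next to C5. The product is `NC1=[C-:5][NH2+:7][C:4](=O)N1`. Now C5 has no hydrogen and is drawn with a negative formal charge, while N7 holds two hydrogens and is drawn with a positive one. The charges stand on neighbouring atoms, and the ring itself stays closed.

C5 and N7 are already bonded, so H5 hops between adjacent atoms. The reacting atoms C5, N7 and H5 then make a ring of three at the transition state.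

What do we want to know? How high is the climb for such a shift? Where on the way does the transition state lie? Do the two bonds to H5 change in one go or in separate phases? And where does H5 stand at the two ends of the stretch in which the bonds change?

We need conventions to follow the path. For the bonding, bond orders are Wiberg bond orders in the IAO basis and charges are IAO charges. For the energies, what follows is electronic energy at B3LYP-D3(BJ)/def2-SVP in the gas phase wherever nothing else is named, with each barrier counted from the minimum at the reactant end of the path.

We start at the reactant end and look at H5 between its two partners. The calculation gives this situation: at 9% of the stretch of the path in which the bonds change the electronic energy at B3LYP-D3(BJ)/def2-SVP in the gas phase is 58.1 kcal/mol above the minimum at the reactant end of the path, with N7-H5 at 1.59 Å (bond order 0.05), C5-H5 at 1.14 Å (0.86).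

Now we ask how the two bonds to H5 share out the stretch. According to the calculation, along the path the bonds change in one stage. For the bond that is given up, C5-H5 reaches half of its change at 47% of the stretch of the path in which the bonds change. For its counterpart at nitrogen, N7-H5 reaches half of its change at 51% of that stretch.

Next we look for the top. The calculation finds that the transition state lies at 57% of that stretch. As for its character, judged by how far the bond changes have come, the transition state is late.

How high is it, then? The calculation gives an 88.2 kcal/mol barrier in electronic energy above the minimum at the reactant end of the path at B3LYP-D3(BJ)/def2-SVP in the gas phase. On the same geometries, the second method gives an 85.9 kcal/mol barrier in electronic energy above the minimum at the reactant end of the path at ωB97M-V/def2-TZVP//B3LYP-D3(BJ)/def2-SVP in the gas phase.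

What remains is the product side. There we look at H5 once again, at its distance to the carbon it has left and to the nitrogen that now holds it, and we ask what energy the molecule has at that place. By the calculation, at 96% of the stretch of the path in which the bonds change the electronic energy at B3LYP-D3(BJ)/def2-SVP in the gas phase is 79.5 kcal/mol above the minimum at the reactant end of the path, with N7-H5 at 1.04 Å (bond order 0.81), C5-H5 at 1.78 Å (0.05).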